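Question: for the step `O=[N+]([O-])c1ccc([C@H:9]2[CH:7]=[CH:6][S:8]2)cc1>>O=[N+]([O-])c1ccc(/[CH:9]=[CH:7]/[CH:6]=[S:8])cc1`, which bonds change, how far have they come at the transition state, and how high is the barrier?

Answer: S8-C9 has to break, and in the drawing it is the one bond lost; no new pair of atoms becomes bonded. The rest is a shift of double bonds along the chain that remains: C6-C7 drops to a single bond, S8-C6 rises to a double bond, and C7-C9 rises to a double bond. As drawn, from left to right, this step is a four-electron ring opening of a 2H-thiete.

The ring of the reactant holds four atoms, three carbons and one sulfur, and the product is an open chain of those same four atoms. C9 bears one hydrogen and the benzene ring whose para position holds the nitro group. C6 and C7 bear one hydrogen each, and S8 carries no substituent. The aryl group therefore stands directly on the carbon end of the breaking bond.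

This leaves open questions. How far have S8 and C9 moved apart at the transition state, and how far have the neighbouring bonds changed by then? How does charge divide between S8 and C9 as they part? What does the passage cost, and where does it end?

The optimised structures have an S8-C9 distance of 1.91 Å at the reactant end of the path and an S8-C9 distance of 2.48 Å at the transition state. The bond orders are of Wiberg's kind, in the IAO basis and the charges are IAO charges, at B3LYP-D3(BJ)/def2-SVP. At the saddle point the breaking bond appears as S8-C9 with a bond order of 0.53 at the transition state. S8-C9 has made 50% of its change in bond order. Around the ring, the same structure carries S8-C6 with a bond order of 1.35, C7-C9 with a bond order of 1.23 and C6-C7 with a bond order of 1.61.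

Where on the way from reactant to product does this structure lie, and do the bonds change in a single sweep? This is a central transition state, and along the path the bonds change in one stage.

Now the charges on the two atoms that part. In the reactant the calculation places S8 with a charge of 0.11 e at the reactant end of the path and C9 with a charge of -0.14 e. At the saddle point the two atoms carry S8 with a charge of -0.06 e at the transition state and C9 with a charge of -0.04 e.

That leaves the energy. What follows is free energy (low modes after Grimme, 1 atm) at ωB97M-V/def2-TZVP on geometries from B3LYP-D3(BJ)/def2-SVP in the gas phase, with each barrier counted from the minimum at the reactant end of the path, wherever nothing else is named. For this step the calculation gives a barrier that comes to 23.2 kcal/mol above the minimum at the reactant end of the path, in free energy (low modes after Grimme, 1 atm) at ωB97M-V/def2-TZVP//B3LYP-D3(BJ)/def2-SVP in the gas phase. The computed step ends with a reaction energy of -4.2 kcal/mol between the minima at the two ends of the path, in free energy (low modes after Grimme, 1 atm) at ωB97M-V/def2-TZVP//B3LYP-D3(BJ)/def2-SVP in the gas phase.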